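Begin at the reactant end of the path, before any bond has started to change: `[CH:2]#[N+:7][S-:4].CO[C@@H](C)[CH:1]=[O:8]>>CO[C@@H](C)[C@H:1]1[S:4][N:7]=[CH:2][O:8]1`. As drawn, from left to right, this step is a 1,3-dipolar cycloaddition of a nitrile sulfide to a carbonyl group.

What do you have in front of you? Two separate molecules. On the left stands the nitrile sulfide, a chain of three heavy atoms: C2, N7 and S4. C2 carries one hydrogen and is joined to N7 by a triple bond, N7 is joined to S4 by a single bond, and as drawn the formal positive charge stands on N7 and the formal negative charge on S4. The two ends of the chain are C2 and S4.

On the right stands the aldehyde. Its carbonyl group is C1 double-bonded to O8, and C1 carries one hydrogen. What stands next to the reacting carbon? C1 is attached to a stereocentre, a carbon that bears a methoxy group, a methyl group and a hydrogen. That stereocentre is drawn alike on both sides of the arrow, and none of its groups takes part in the bond changes.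

Now read across the arrow. Which atoms find each other? C2 takes O8 and S4 takes C1: C2-O8 forms and S4-C1 forms. Those are the two new bonds, and each joins one end of the chain to one atom of the carbonyl group. Does anything come apart? No pair of bonded atoms does. What changes is bond order: C2-N7 drops to a double bond, and O8-C1 drops to a single bond. The product is drawn with no formal charge on any atom.

Walk round the product. It has a five-membered ring. Starting from C1 you pass S4, N7, C2 and O8 and come back to C1. C2 still carries its hydrogen, with a double bond to N7 and a single bond to O8. C1 keeps its hydrogen and its side chain, has S4 and O8 as ring neighbours, and is now drawn as a stereocentre too. The methoxy group and the methyl group stand on the carbon next to C1, outside the ring.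

Counted from the complex of the two partners, the energies are electronic, at B3LYP-D3(BJ)/def2-SVP in the gas phase; how far a bond has come is measured by the share made of its change in Wiberg bond order from end to end of the path. 9.3 kcal/mol is the barrier, -30.7 kcal/mol the reaction energy. At the saddle point C2-O8 measures 2.00 Å (bond order 0.29) and S4-C1 measures 2.57 Å (bond order 0.34). 31%: so far, on the mean, the two forming bonds have come at the saddle point; over 56 steps of the class, computed alike, the median is 32%, and the middle eight tenths run from 29% to 34%: this step lies inside that span. Cut in two at their median reaction energy, -23.5 kcal/mol, these steps stand so: the more downhill half has its saddle points at a median of 31%, the other half at 32%: within a point of each other: in this class the two halves do not part; this step is of the more downhill half. Over 154 classes computed alike the classes' saddle points lie at a median of 26% in the most downhill third of the classes, by their median reaction energies (-108.0 kcal/mol to -35.0 kcal/mol), of 39% in the middle third and of 51% in the third at the uphill end (-10.0 kcal/mol to +38.3 kcal/mol); this step's class, at -23.5 kcal/mol, stands in the middle third; for related steps textbooks know this direction, the more downhill the earlier the saddle point, as the Hammond postulate. Eight of ten or more of the steps of this step's class keep within 3 points of its median; allow for as much on a next step of the class. This step's reaction energy is better taken from ωB97M-V/def2-TZVP, which on the same geometries gives -38.6 kcal/mol. At ωB97M-V/def2-TZVP the median reaction energy for this step's class would be about -36 kcal/mol in place of -23.5 kcal/mol.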